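The two cases taken up in this section are `N/[CH:5]=[CH:2]\[C:4](O)=[C:12](/N)O>>N[C@H:5]1[CH:2]=[C:4](O)[C@@:12]1(N)O` and `N#[C:11][CH2:8][O:1][N:9]=O>>[O:1]=[CH2:8].N#[C:11][N:9]=O`. They share no molecule and no atom, and the labels of each belong to that reaction alone. Both are treated in one way below. The structures are read, then the barrier is followed through five kinds of energy, and after that the two are set side by side.

The first reaction starts from a single open chain, `N/[CH:5]=[CH:2]\[C:4](O)=[C:12](/N)O`. Its backbone consists of four carbon atoms, C5, C2, C4 and C12, drawn with a double bond between C5 and C2, a single bond between C2 and C4, and a double bond between C4 and C12. The chain is decorated with heteroatom groups. C5 bears an amino group and a hydrogen, C4 bears a hydroxyl group, and C12 bears both an amino group and a hydroxyl group. C2 carries nothing but its hydrogen. The ends of the chain are C5 and C12, and in `N[C@H:5]1[CH:2]=[C:4](O)[C@@:12]1(N)O` these two atoms are joined. C12-C5 forms, and it is the one new bond of this case. The remaining changes are changes of order along the chain: C12-C4 drops to a single bond, C4-C2 rises to a double bond, and C2-C5 drops to a single bond. What is there at the end is a ring of four carbon atoms with one double bond, a cyclobutene that keeps both amino groups and both hydroxyl groups where they were. C5 and C12, each part of a double bond at the start, are drawn as stereocentres in the ring. At the transition state the reacting atoms form a ring of four atoms. How high is the barrier to this closure, and what do the zero-point and thermal terms do to it?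

All barriers here stand at ωB97M-V/def2-TZVP on geometries from B3LYP-D3(BJ)/def2-SVP in the gas phase; each barrier is counted from the minimum at the reactant end of the path. Zero-point and thermal terms come from the frequencies at B3LYP-D3(BJ)/def2-SVP, at 298.15 K. From electronic energy to free energy, the first reaction's barrier in kcal/mol reads 55.2, 53.2 (zero-point energy added), 53.2 (enthalpy), 53.2 (free energy, harmonic, 1 atm), 53.2 (free energy, low modes after Grimme, 1 M).

The second reaction also starts from one molecule, `N#[C:11][CH2:8][O:1][N:9]=O`. It is a nitrite ester: the methylene carbon C8 is bonded on one side to C11, the carbon of a cyano group, and on the other to O1, which leads on to N9 and its terminal oxygen. Four bonds change here. N9-C11 forms, which places the cyano group on the nitrogen of the nitroso unit. C8-C11 breaks, which detaches that group from the methylene carbon. O1-N9 breaks, which cuts the ester linkage. C8-O1 rises to a double bond. The chain thus comes apart into formaldehyde, `[O:1]=[CH2:8]`, and nitrosyl cyanide, `N#[C:11][N:9]=O`. The carbonyl group and the bond from nitrogen to the cyano carbon are what the products have and the nitrite ester did not. At the transition state the reacting atoms C11, C8, O1 and N9 form a ring of four atoms. Next comes the barrier of the second reaction.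

The second reaction's barrier in kcal/mol: electronic energy 54.7; with zero-point energy 52.0; enthalpy 52.3; free energy (harmonic, 1 atm) 51.9; free energy (low modes after Grimme, 1 M) 51.7.

Setting the two side by side begins with what kind of change each is: the second reaction's one reactant molecule ends as two molecules, the first reaction's stays one; in neither is a hydrogen among the atoms whose bonds form or break. The drawings show further points of likeness and of difference, and what has just been named is one contrast among several. In both cases one bond forms and the reacting atoms at the saddle point close a ring of four. In the first reaction all four of these atoms are carbon and every bond of the chain persists in some order. In the second reaction the four comprise two carbons, an oxygen and a nitrogen, and two bonds break. The substituents differ as well: amino and hydroxyl groups in one molecule, a cyano group and a nitroso unit in the other. What happens to each barrier when zero-point energy is added?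

On this term, adding zero-point energy moves the second reaction's barrier by -2.7 kcal/mol and the first reaction's by -2.0 kcal/mol: the second reaction's step is the lower by 0.7 kcal/mol. For the step beyond the enthalpy, from enthalpy to free energy (harmonic, 1 atm) the first reaction's barrier shifts by 0.0 kcal/mol and the second's by -0.4 kcal/mol: the two steps are about the same. How do the two zero-point steps stand among other computed reactions of their own kinds? Within its class, the first reaction's zero-point step, -2.0 kcal/mol, lies between the first and the last tenth of the 5,363 computed reactions in which one molecule stays one: median -2.2 kcal/mol, first and last tenth -3.9 kcal/mol and -0.9 kcal/mol. Among the 1,588 computed reactions in which one molecule ends as more the zero-point step has a median of -4.2 kcal/mol and its first and last tenth at -6.1 kcal/mol and -2.3 kcal/mol: the second reaction's, -2.7 kcal/mol, lies between these two tenths. The last entry of each series also changes the standard state. Moving the standard state from 1 atm to 1 M leaves both free-energy barriers as they are: in each reaction one species goes in and one saddle point comes out. Which of the two barriers stands above the other? The calculation finds that in electronic energy the two barriers lie within 1.0 kcal/mol of each other; in free energy (low modes after Grimme, 1 M) the first reaction's is the higher by 1.5 kcal/mol. Set against other pairs of this sort, the zero-point step is the lower for the reaction whose molecule ends as more, as in 66 of 100 pairs of this kind.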